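`C=C(C)[C:2](O)=[O:1].N[CH:8]([OH:9])[CH3:7]`

Take C7-C2, H9-O1, C8-C7 and O9-H9: which of these have to be made, and which broken? You can read it off the reaction as drawn: `C=C(C)[C:2](O)=[O:1].N[CH:8]([OH:9])[CH3:7]>>N[CH:8]=[O:9].C=C(C)[C:2](O)([OH:1])[CH3:7]`. A class here gathers steps in which the same bonds change; in this step a carbon-carbon bond forms, a hydrogen-oxygen bond forms, a carbon-carbon bond breaks, a hydrogen-oxygen bond breaks, a carbon-oxygen single bond becomes a double bond and a carbon-oxygen double bond becomes a single bond; its fellow members are steps that start from two molecules, from a public data set, recomputed here. The class takes in which changing bonds share an atom and leaves out all else in a structure; in size the members go up to 10 non-hydrogen atoms.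

What are the two molecules you start from? The left one is methacrylic acid. Its carboxyl carbon C2 carries the double bond to O1, a hydroxyl group, and an alkene carbon that bears a methyl group and a terminal methylene. The right one is an amino alcohol. Its carbon C8 carries an amino group, a hydrogen, the methyl carbon C7, and the hydroxyl oxygen O9, which holds H9.

Now, what has to happen to the alcohol? C8-C7 breaks, so the methyl group comes away from C8, and O9-H9 breaks, so the hydroxyl hydrogen comes away from O9. Where do those two pieces end up? Both end up on the acid: C7-C2 forms at the carboxyl carbon, and H9-O1 forms at the carbonyl oxygen. Meanwhile C8-O9 rises to a double bond and C2-O1 drops to a single bond. What shape do the reacting atoms take? At the saddle point they form a ring of six atoms: C2, O1, H9, O9, C8 and C7.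

And what do you get? You get formamide, where C8 now bears the amino group, its hydrogen and the double bond to O9. You also get a geminal diol, where C2 now bears the methyl group of C7, two hydroxyl groups and the alkenyl group.

Geometries from B3LYP-D3(BJ)/def2-SVP; on them electronic energies in the gas phase, barriers from the separated molecules. 67.6 kcal/mol at M06-2X/def2-TZVP, 69.3 kcal/mol at ωB97M-V/def2-TZVP: this step's barrier moves by +1.7 kcal/mol between the two. Of its class 119 steps are computed alike: for them that move has a median of +1.4 kcal/mol, and eight of ten lie between -0.2 kcal/mol and +2.2 kcal/mol: this step lies inside that span. A median move of +1.4 kcal/mol is less than the scatter around it: the allowance counts for more than the median; for a next step computed alike expect the barrier at ωB97M-V/def2-TZVP within 1.6 kcal/mol of its barrier at M06-2X/def2-TZVP plus the class's median: eight of ten or more of the counted steps lay inside. With nothing added this step's barriers at M06-2X/def2-TZVP and at ωB97M-V/def2-TZVP lie 1.7 kcal/mol apart; the sum with the median, 69.0 kcal/mol, is 0.3 kcal/mol off, within the allowance. This step is one of the 119 steps counted.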